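The trimethylsilyl member is `C[Si](C)(C)[C-:9]([CH:8]=[CH2:4])[N+:3](C)=[CH2:2]>>C[Si](C)(C)[C:9]1=[CH:8][CH2:4][CH2:2][N:3]1C`, and the isobutyl member is `CC(C)C[C-:9]([CH:8]=[CH2:4])[N+:3](C)=[CH2:2]>>CC(C)C[C:9]1=[CH:8][CH2:4][CH2:2][N:3]1C`. Each of the two reactions drawn here, read from left to right, is a 1,5-electrocyclisation of a C-vinyl azomethine ylide.

In both reactions the reacting skeleton is the same open chain of five atoms: C2, N3, C9, C8 and C4. N3 carries a methyl group and a formal positive charge and is double-bonded to the methylene end C2. C9 carries a formal negative charge and bears the vinyl unit, in which C8 is double-bonded to the terminal carbon C4. One bond forms, C2-C4, joining the two ends of the chain, and no bond breaks. In the same step N3-C2 drops to a single bond, C8-C4 drops to a single bond, and C9-C8 rises to a double bond. The one group that is changed stands on C9. In the trimethylsilyl member it is bound through a silicon atom that carries three methyl groups; in the isobutyl member it is bound through a methylene carbon, which is attached to a carbon carrying two methyl groups. C9 takes no part in the new bond, and its bond to C8 is one that changes. Each product is a neutral five-membered ring containing one nitrogen. Its ring atoms are N3, C2, C4, C8 and C9, and the changed group remains on C9, a ring carbon of the double bond and a neighbour of N3.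

Gaps of 1.0 kcal/mol or less are left uncalled; the barriers are told at B3LYP-D3(BJ)/def2-SVP, in the gas phase, all of them; a barrier means, for both members, the height above the reactant at its lowest located minimum; no structure is optimised anew for the other kind of energy: geometries and harmonic frequencies are those of B3LYP-D3(BJ)/def2-SVP; a free energy here means 298.15 K and an ideal gas at 1 atm for every molecule. In electronic energy, the trimethylsilyl member has a barrier of 9.2 kcal/mol and the isobutyl member one of 11.7 kcal/mol; the gap is 2.5 kcal/mol, and the lower barrier is the trimethylsilyl member's. In free energy the barrier is 8.6 kcal/mol for the trimethylsilyl member and 11.3 kcal/mol for the isobutyl member: the two lie 2.7 kcal/mol apart, and the trimethylsilyl member has the lower barrier. From electronic energy to free energy the trimethylsilyl member's barrier moves by -0.6 kcal/mol and the isobutyl member's by -0.4 kcal/mol; the isobutyl member's barrier less the trimethylsilyl member's makes a gap of +2.5 kcal/mol before the change and of +2.7 kcal/mol after, a move of 0.2 kcal/mol. With 123 pairs of 79 reactions of this class counted, the sizes of the moves have these medians: 0.3 kcal/mol for a barrier, 0.3 kcal/mol for a gap; for eight of ten gaps the move is 0.6 kcal/mol or less; where the gap is called in electronic energy, in 61 pairs, the order holds in free energy in 58, turns in none and is too close to call in 3; this pair is among those counted. Turning to a further pair of the class, the gap in free energy is usually found within 0.6 kcal/mol of the gap in electronic energy; the barriers themselves move no further in this class: 0.3 kcal/mol in the median against 0.3 kcal/mol; what is counted is how the change of the kind of energy carries through a pair, not the error of the harmonic treatment. This pair's own move of the gap, 0.2 kcal/mol, lies within the 0.6 kcal/mol of eight in ten; the order of the two holds, with the trimethylsilyl member the lower in electronic energy as in free energy.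

How often such an estimate holds was counted on some computed cases of the class; for further cases it may hold less often.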